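Reading the groups off `C[Si](C)(C)C[C:4]1=[CH:6][CH2:9][O:8][S@@:3](=O)[CH2:7]1>>C[Si](C)(C)C[C:4]([CH:6]=[CH2:9])=[CH2:7].O=[S:3]=[O:8]`: C4 carries a trimethylsilylmethyl group, whose methylene carbon links the silicon to the ring, and the ring neighbours of C4 are C6 and the methylene carbon C7, which is bonded to S3. The step drawn here, read from left to right, is a retro-hetero-Diels-Alder loss of sulfur dioxide from a sultine to a diene.

The left side is one molecule, the sultine `C[Si](C)(C)C[C:4]1=[CH:6][CH2:9][O:8][S@@:3](=O)[CH2:7]1`, a ring of six atoms: C4, C6, C9, O8, S3 and C7 in that sequence. C4 and C6 share the ring's carbon-carbon double bond. C6 bears one hydrogen, and C9 is a methylene carbon bonded to the ring oxygen O8. S3 holds O8 and C7 in the ring, carries a second oxygen outside it by a double bond, and is a stereocentre as drawn. The right side has two molecules: the diene `[CH2:9]=[CH:6][C:4](=[CH2:7])C[Si](C)(C)C` and sulfur dioxide `O=[S:3]=[O:8]`, whose two oxygens are O8 and the one that sat outside the ring. No bond joins two atoms that were apart in the sultine. C7-S3 and C9-O8 are gone. C7-C4 rises to a double bond, C6-C9 rises to a double bond, C4-C6 drops to a single bond and O8-S3 rises to a double bond.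

Each reaction energy is taken between the separate, relaxed molecules of the two sides; electronic energies in the gas phase are used throughout; the two levels differ in how the energy is computed, not in the structures: the geometries are those of B3LYP-D3(BJ)/def2-SVP. This step's reaction energy is 13.6 kcal/mol at M06-2X/def2-TZVP and 11.3 kcal/mol at ωB97M-V/def2-TZVP: a shift of -2.3 kcal/mol. In this class, with 326 steps counted, the median shift is -2.0 kcal/mol and eight of ten fall between -2.5 kcal/mol and -1.1 kcal/mol; among those counted, this step lies inside that span. With a further step of this class in hand, its reaction energy at M06-2X/def2-TZVP less 2.0 kcal/mol stands for the one at ωB97M-V/def2-TZVP; 0.9 kcal/mol is the margin, that span's farthest reach from its median; the margin tells how well the one level can stand in for the other in this class, not how accurate either is. Worked on this step, 13.6 kcal/mol less 2.0 kcal/mol makes 11.6 kcal/mol; the value computed at ωB97M-V/def2-TZVP is 11.3 kcal/mol, 0.3 kcal/mol away, inside the margin.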